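Let us put the two structures on the board and begin where the forecaster began. The forecaster reasoned that a three-atom dipole of carbon, nitrogen and oxygen would add across the ring double bond in one concerted event. The forecaster argued that the methylene end of the dipole should be open, and mistook it for the nucleophilic end, which in a nitrone such as this is the oxygen. It reasoned that the ester carbonyl conjugated with the double bond should leave the alkene short of electrons, so that the filled orbital of the dipole would push into the empty orbital of the alkene. The forecaster thought that this empty orbital would weigh most heavily on the carbon beta to the carbonyl, and it expected the carbon-carbon contact to be the tighter of the two at the saddle point, with the carbon-oxygen contact longer. On the height of the climb, the forecaster judged that the conjugated alkene and the open methylene end should keep it down, while the stiffness of the lactone ring and the loss of conjugation would push it up again. As for position, the forecaster pictured a saddle point midway between the two sides.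

Now we name things properly, reading only the drawings: partner A is `[CH2:7]=[N+:6]([O-:8])CC`, which bears N6, C7 and O8, and partner B is `O=C1[CH:4]=[CH:3]CO1`, which bears C3 and C4. The whole change is `CC[N+:6](=[CH2:7])[O-:8].O=C1OC[CH:3]=[CH:4]1>>CC[N:6]1[CH2:7][C@H:3]2COC(=O)[C@H:4]2[O:8]1`. C7-C3 forms and O8-C4 forms, and the product `CCN1C[C@H]2COC(=O)[C@H]2O1` carries a new five-membered ring fused to the lactone.

We turn to the geometry. The reacting atoms at the exo saddle point make a ring of five atoms, and the optimised structure there has a C7-C3 distance of 2.08 Å at the transition state. The forecast of 2.15 Å for C7-C3 is 0.07 Å longer than the calculated value and counts as a hit. At the other end of the dipole we find an O8-C4 distance of 2.16 Å. For this carbon-oxygen contact, the forecast of 2.35 Å for O8-C4 is 0.19 Å longer than the calculated value. For scale, the finished ring has a C7-C3 distance of 1.55 Å at the product end of the path and an O8-C4 distance of 1.44 Å.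

The next question is which partner hands electrons to which. A word on bookkeeping: the charges are IAO charges and the bond orders are of Wiberg's kind, in the IAO basis, at B3LYP-D3(BJ)/def2-SVP. On the orbital side, the gap from the HOMO of partner A to the LUMO of partner B at B3LYP-D3(BJ)/def2-SVP, 4.5 eV, is smaller than the gap from the HOMO of partner B to the LUMO of partner A at B3LYP-D3(BJ)/def2-SVP, 7.0 eV. In the charge count at the saddle point, partner A has given up 0.08 e of charge at the transition state.

How high is the climb? We fix our convention once: barriers are counted from the separated molecules; unless something else is named they are given in electronic energy, in the gas phase, at ωB97M-V/def2-TZVP//B3LYP-D3(BJ)/def2-SVP. At the level of the geometry we can split the climb into parts: the 16.2 kcal/mol of electronic energy to distort partner A, the 10.8 kcal/mol of electronic energy to distort partner B and the electronic interaction energy of -19.1 kcal/mol between them add up to the barrier of 7.9 kcal/mol in electronic energy above the separated molecules at B3LYP-D3(BJ)/def2-SVP in the gas phase. With the refined energies, the calculation gives a barrier in electronic energy above the separated molecules at ωB97M-V/def2-TZVP//B3LYP-D3(BJ)/def2-SVP in the gas phase that comes to 13.7 kcal/mol. The blind forecast of 14.5 kcal/mol for the barrier in electronic energy above the separated molecules at ωB97M-V/def2-TZVP//B3LYP-D3(BJ)/def2-SVP in the gas phase lies 0.8 kcal/mol over the calculated value and counts as a hit. On the far side of the saddle point lies a reaction energy of -30.1 kcal/mol in electronic energy between the separate, relaxed molecules of the two sides at ωB97M-V/def2-TZVP//B3LYP-D3(BJ)/def2-SVP in the gas phase.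

What remains is how far along the path the saddle point sits. Bond by bond, C7-C3 has covered 46% of the way to its product bond order at the transition state, and O8-C4 has covered 33% of the way to its product bond order. On average the two forming bonds stand at 40% of their change in bond order. Concerning the place of the saddle point on the path, the blind forecast that the transition state would be central does not hold: the saddle point is early.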